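When I look at a drawing I start with what sits on the reacting atoms, and here the drawing is `CO[c:4]1[cH:2][cH:1]o[cH:7]1.COC(=O)C[CH:9]=[O:6]>>COC(=O)C[C@H:9]1[C@H:7]2O[C@H:1]([CH:2]=[C:4]2OC)[O:6]1`. The methoxy group stands on C4, and C4 is bonded directly to C7, a ring carbon that also carries the ring oxygen and one hydrogen. The same oxygen is bonded to C1, which carries one hydrogen and is joined to C2. On the other molecule, C9 is the aldehyde carbon and O6 is its oxygen, and C9 carries a methylene group with the methyl ester group on it. The methoxy and ester groups both come through to the product untouched.

In the product, C7-C9 is a new bond and C1-O6 is a new bond, so two bonds form. C9-O6 drops to a single bond, C7-C4 drops to a single bond, and C2-C1 drops to a single bond. C4-C2 rises to a double bond, so the methoxy group ends up on a ring double bond. The furan oxygen stays bonded to C1 and C7.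

As drawn, from left to right, this step is a hetero-Diels-Alder reaction of a diene with a heterodienophile.

The saddle point and the minima on both sides were optimised at B3LYP-D3(BJ)/def2-SVP. At that saddle point the reacting atoms form a ring of six atoms, and the shape is exo. The other two levels here are single points on those structures. What I want to know before planning anything is this: how high is the barrier to this saddle point, how much energy does the step release, and how far do those numbers differ from level to level?

Unless the sentence names something else, read every energy as electronic energy at B3LYP-D3(BJ)/def2-SVP in the gas phase and every barrier as measured from the separated molecules. The calculation gives a barrier of 14.0 kcal/mol at B3LYP-D3(BJ)/def2-SVP in the gas phase, in electronic energy, above the separated molecules for reaching the saddle point. The step as a whole comes out with a reaction energy of -2.9 kcal/mol at B3LYP-D3(BJ)/def2-SVP in the gas phase, in electronic energy, between the separate, relaxed molecules of the two sides.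

Next I keep the functional and swap the basis set. That single point gives a barrier of 12.7 kcal/mol at B3LYP-D3(BJ)/6-31G(d)//B3LYP-D3(BJ)/def2-SVP in the gas phase, in electronic energy, above the separated molecules. Across the step as a whole it has a reaction energy of -5.2 kcal/mol at B3LYP-D3(BJ)/6-31G(d)//B3LYP-D3(BJ)/def2-SVP in the gas phase, in electronic energy, between the separate, relaxed molecules of the two sides. Set against B3LYP-D3(BJ)/def2-SVP, B3LYP-D3(BJ)/6-31G(d)//B3LYP-D3(BJ)/def2-SVP lowers the barrier, counted from the separated molecules, by 1.3 kcal/mol; both barriers are in electronic energy in the gas phase.

Then I swap both the functional and the basis set. This single point gives a barrier of 16.1 kcal/mol at M06-2X/6-311+G(d,p)//B3LYP-D3(BJ)/def2-SVP in the gas phase, in electronic energy, above the separated molecules. Across the step as a whole it has a reaction energy of -6.9 kcal/mol at M06-2X/6-311+G(d,p)//B3LYP-D3(BJ)/def2-SVP in the gas phase, in electronic energy, between the separate, relaxed molecules of the two sides. Set against B3LYP-D3(BJ)/def2-SVP, M06-2X/6-311+G(d,p)//B3LYP-D3(BJ)/def2-SVP raises the barrier, counted from the separated molecules, by 2.1 kcal/mol; both barriers are in electronic energy in the gas phase.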